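Question: for the addition of `[CH2:7]=[C:5](C)C` to `C=CC[N+:4](=[CH2:9])[O-:8]`, what number is meant by the barrier, and how does it depend on the conventions chosen?

Two new bonds are needed: C9-C5 forms and O8-C7 forms. In the drawn structures C9-N4 drops to a single bond, and C5-C7 drops to a single bond as well. The whole change reads `C=CC[N+:4](=[CH2:9])[O-:8].C[C:5](C)=[CH2:7]>>C=CC[N:4]1[CH2:9][C:5](C)(C)[CH2:7][O:8]1`. C9, N4 and O8 come from one molecule, C5 and C7 from the other, and at the transition state the reacting atoms form a ring of five atoms. The product `C=CC[N:4]1[CH2:9][C:5](C)(C)[CH2:7][O:8]1` keeps these atoms as a ring, with the two methyl groups on C5 and the allyl group on N4 left untouched.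

There is one saddle point. How high does it lie? From which starting point is the height counted? What do other levels give on the same geometries?

A convention comes before any energy: barriers are counted from the separated molecules; unless something else is named they are given in electronic energy, in the gas phase, at ωB97M-V/def2-TZVP//B3LYP-D3(BJ)/def2-SVP. With it, the calculation finds a barrier of 16.7 kcal/mol in electronic energy above the separated molecules at ωB97M-V/def2-TZVP//B3LYP-D3(BJ)/def2-SVP in the gas phase.

Now the starting point. Is there a second place from which the count can begin? For the same saddle point the computed energies also give a barrier of 20.9 kcal/mol in electronic energy above the complex of the two partners at ωB97M-V/def2-TZVP//B3LYP-D3(BJ)/def2-SVP in the gas phase. For the level of the geometries themselves, counted from the complex of the two partners the barrier in electronic energy at B3LYP-D3(BJ)/def2-SVP in the gas phase is 6.4 kcal/mol higher than counted from the separated molecules. Keep basis-set superposition in mind: with a double-zeta basis, partners that sit close use each other's basis functions, so the complex and the saddle point both come out a few kcal/mol too low relative to the separated molecules.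

Now the level of theory, with the geometries kept as they are. Side by side, the barrier in electronic energy above the separated molecules in the gas phase, always with the saddle point and the minima on both sides as optimised at B3LYP-D3(BJ)/def2-SVP, comes to 11.4 kcal/mol at B3LYP-D3(BJ)/def2-SVP, 19.6 kcal/mol at B3LYP/6-31G(d), 14.2 kcal/mol at PBE0-D3(BJ)/def2-TZVP, 16.1 kcal/mol at ωB97X-D/6-311+G(d,p) and 16.7 kcal/mol at ωB97M-V/def2-TZVP. The shifts are stated against the level of the geometries. Set against B3LYP-D3(BJ)/def2-SVP, PBE0-D3(BJ)/def2-TZVP//B3LYP-D3(BJ)/def2-SVP raises the barrier, counted from the separated molecules, by 2.8 kcal/mol, both in electronic energy in the gas phase. Set against B3LYP-D3(BJ)/def2-SVP, ωB97X-D/6-311+G(d,p)//B3LYP-D3(BJ)/def2-SVP raises the barrier, counted from the separated molecules, by 4.7 kcal/mol, both in electronic energy in the gas phase. Set against B3LYP-D3(BJ)/def2-SVP, B3LYP/6-31G(d)//B3LYP-D3(BJ)/def2-SVP raises the barrier, counted from the separated molecules, by 8.2 kcal/mol, both in electronic energy in the gas phase.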